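Student: How high is the barrier of this step, and what does its transition state look like?

Tutor: Begin where the forecaster began. The forecaster could see the structures, the bonds that change, the level and the medium. It could see no number of the calculation. The step as drawn runs `C[Si](C)(C)[C:2]1=[C:9](C(F)(F)F)[O:1][C:6](=[O:4])[C:5]1=O>>C[Si](C)(C)[C:2]([C:9](C(F)(F)F)=[O:1])=[C:5]=O.[C-:6]#[O+:4]`. As drawn, from left to right, this step is a loss of carbon monoxide from a furan-2,3-dione to an alpha-oxoketene.

Let us read the structures slowly. The ring has five atoms: C2, C9, O1, C6 and C5. C2 carries the trimethylsilyl group and C9 carries the trifluoromethyl group. C6 is a carbonyl carbon with O4, and C5 is a second carbonyl carbon next to it. O1-C6 and C6-C5 break, so C6 leaves the ring with O4 as carbon monoxide. O1-C9 rises to a double bond, C5-C2 rises to a double bond, C6-O4 rises to a triple bond, and C2-C9 drops to a single bond. C5 becomes the central carbon of the ketene, and the silyl group stays on C2.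

From these structures the forecaster expected the silyl group to stabilise the ketene strongly. The trifluoromethyl group should pull density from C9 and O1, and that should weaken O1-C6. It argued that the release of very stable carbon monoxide would help the step as well. The forecaster inferred a figure for the barrier from these points.

The forecaster then turned to the geometry. It expected O1-C6 to be somewhat further along than C6-C5. Both bonds would have to stretch before the ketene and carbon monoxide could form. The forecaster assumed a length for each bond on that reasoning. It pictured a central transition state.

Now we can go to the calculation, and we take the energy question to begin with. Here is the convention: what follows is free energy (low modes after Grimme, 1 atm) at ωB97M-V/def2-TZVP on geometries from B3LYP-D3(BJ)/def2-SVP in the gas phase wherever nothing else is named, with each barrier counted from the minimum at the reactant end of the path. For this step the calculation gives a barrier in free energy (low modes after Grimme, 1 atm) above the minimum at the reactant end of the path at ωB97M-V/def2-TZVP//B3LYP-D3(BJ)/def2-SVP in the gas phase that comes to 23.0 kcal/mol. The blind forecast of 28.0 kcal/mol for the barrier in free energy (low modes after Grimme, 1 atm) above the minimum at the reactant end of the path at ωB97M-V/def2-TZVP//B3LYP-D3(BJ)/def2-SVP in the gas phase lies 5.0 kcal/mol over the calculated value. Across the whole step the computed balance is a -1.9 kcal/mol reaction energy in free energy (low modes after Grimme, 1 atm) between the minima at the two ends of the path at ωB97M-V/def2-TZVP//B3LYP-D3(BJ)/def2-SVP in the gas phase.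

Next comes the shape of the path. The path runs in one stage. Its saddle point carries a single imaginary frequency of 336i cm-1.

Take the two breaking bonds one at a time. For the carbon-oxygen bond of the ring, the calculation has an O1-C6 distance of 1.39 Å at the reactant end of the path and an O1-C6 distance of 2.04 Å at the transition state. The forecast of 1.90 Å for O1-C6 is 0.14 Å shorter than the calculated value and counts as a hit. For the carbon-carbon bond, the optimised structures have a C6-C5 distance of 1.56 Å at the reactant end of the path and a C6-C5 distance of 2.01 Å at the transition state. The forecast of 1.95 Å for C6-C5 is 0.06 Å shorter than the calculated value and counts as a hit. Turning to the motion across the saddle point, O1-C6 makes up 35% of the stretching of the two breaking bonds in the imaginary mode, and C6-C5 makes up 65% of the stretching of the two breaking bonds in the imaginary mode.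

Lengths are one measure, and electrons give us another: the charges are IAO charges and the bond orders are of Wiberg's kind, in the IAO basis, at B3LYP-D3(BJ)/def2-SVP. The saddle point has a bond order of 0.25 for O1-C6 at the transition state and a bond order of 0.41 for C6-C5. Around these two bonds stand a bond order of 1.58 for O1-C9, a bond order of 2.39 for C6-O4 and a bond order of 1.40 for C5-C2. The drawn double bond of the ring comes with a bond order of 1.25 for C2-C9.

On the carbon that departs, the calculation has C6 with a charge of 0.47 e at the reactant end of the path and C6 with a charge of 0.30 e at the transition state. Its neighbour in the ring has C5 with a charge of 0.31 e at the reactant end of the path and C5 with a charge of 0.42 e at the transition state.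

That leaves your question about the look of the transition state. O1-C6 has made 74% of its change in bond order, and C6-C5 has made 53% of its change in bond order. Along the path C6-C5 lags behind O1-C6. On average the two breaking bonds stand at 64% of their change in bond order at the transition state. The blind forecast that the transition state would be central does not hold: the transition state is late.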